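The formyl member is drawn as `[CH:3]#[N+:7][S-:2].C[C:9](C)=[CH:6]C=O>>C[C:9]1(C)[CH:3]=[N:7][S:2][C@@H:6]1C=O`, and the acetoxy member as `[CH:3]#[N+:7][S-:2].CC(=O)O[CH:6]=[C:9](C)C>>CC(=O)O[C@H:6]1[S:2][N:7]=[CH:3][C:9]1(C)C`. Read from left to right, both reactions drawn here are of one class: each is a 1,3-dipolar cycloaddition of a nitrile sulfide to an alkene.

Both members share one nitrile sulfide and one alkene skeleton. The nitrile sulfide is the chain C3, N7, S2: C3 carries one hydrogen and is triply bonded to N7, N7 bears a formal positive charge, and S2 bears a formal negative charge. The alkene partner has the double bond C9-C6; C9 carries two methyl groups, and C6 carries one hydrogen and one other group. In both members two bonds form, C3-C9 and S2-C6, and no bond breaks. The C9-C6 bond drops to a single bond, and C3-N7, drawn triple in the nitrile sulfide, is drawn double in the product. The one group that is changed stands on C6, an atom that gains a bond to S2. In the formyl member it is an aldehyde group, joined to C6 through its carbonyl carbon, and the alkene partner is an unsaturated aldehyde. In the acetoxy member it is an acetate group, joined to C6 through an oxygen atom, and the alkene partner is an enol ester. The products are neutral rings of five atoms, C9, C3, N7, S2 and C6, with the changed group on C6 and both methyl groups on C9.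

Each structure is the one optimised in the gas phase, and the solvent model is laid on it by a single point; the barriers are told in electronic energy, all of them at B3LYP-D3(BJ)/def2-SVP; the two barriers have one kind of zero: the separated molecules; a gap is called only where it is larger than 1.0 kcal/mol. The formyl member's barrier stands at 4.2 kcal/mol and the acetoxy member's at 6.0 kcal/mol in the gas phase: the formyl member has the lower one, by 1.8 kcal/mol. In a conductor-like polarizable continuum model of acetonitrile the calculation gives 6.4 kcal/mol for the formyl member and 8.2 kcal/mol for the acetoxy member: the formyl member has the lower one, by 1.8 kcal/mol. Between the gas phase and the conductor-like model of acetonitrile the two barriers move by +2.2 kcal/mol (the formyl member) and +2.2 kcal/mol (the acetoxy member): taken as the acetoxy member's barrier less the formyl member's, the gap is +1.8 kcal/mol before the change and after, no move to the tenth. Taking the counted pairs of the class together, 522 pairs of 364 reactions, a gap moves by 0.6 kcal/mol in the median where a barrier moves by 2.9 kcal/mol (sizes alone), and by 1.2 kcal/mol or less in eight pairs of ten; of the 284 pairs whose gap is called in the gas phase, the order is kept in the conductor-like model of acetonitrile by 235, turned round by 1 and too close to call for 48; this pair is one of those counted. Should a further pair of this class come up, the gap in the conductor-like model of acetonitrile is estimated as the gap in the gas phase, plus or minus 1.2 kcal/mol in eight cases of ten; the barriers themselves move at least twice as far: 2.9 kcal/mol in the median against 0.6 kcal/mol; these numbers are on the change of medium alone, not on how true the continuum model is. This pair's own move of the gap, 0.0 kcal/mol, lies within the 1.2 kcal/mol of eight in ten; and the order stands: the lower barrier is the formyl member's in the gas phase and in the conductor-like model of acetonitrile.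

How often such an estimate holds was counted on some computed cases of the class; for further cases it may hold less often.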